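Two small molecules meet here, and each has two ends that can react. The first is `C/[CH:4]=[N+:9](/C)[O-:7]`. Its carbon C4 bears a methyl group and a hydrogen and is double-bonded to N9. N9 carries a second methyl group and the formal positive charge, and its neighbour O7 carries the formal negative charge. The three atoms C4, N9 and O7 form the unit that adds across the alkyne, with C4 at one terminus and O7 at the other. The second molecule is `CC(=O)OC[C:6]#[C:8]C`. Its triple bond joins C6 and C8. C8 bears a plain methyl group, and C6 bears an acetoxymethyl group.

Which end of the triple bond goes to which end of the three-atom unit? Two answers exist, and they are the two paths. Path 1 is `C/[CH:4]=[N+:9](/C)[O-:7].CC(=O)OC[C:6]#[C:8]C>>CC(=O)OC[C:6]1=[C:8](C)[C@@H:4](C)[N:9](C)[O:7]1`. Here C4-C8 forms and O7-C6 forms. Path 2 is `C/[CH:4]=[N+:9](/C)[O-:7].CC(=O)OC[C:6]#[C:8]C>>CC(=O)OC[C:6]1=[C:8](C)[O:7][N:9](C)[C@@H:4]1C`. Here C4-C6 forms and O7-C8 forms. Each product is a five-membered ring that holds one oxygen, one nitrogen and three carbons. The drawn products differ in the place of the acetoxymethyl group: on the ring carbon bonded to oxygen in path 1, on the ring carbon bonded to C4 in path 2. In the transition state of each path the reacting atoms form a ring of five atoms.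

From the structures alone, the forecaster reasoned that the acetoxymethyl group would be the larger arm. It reasoned that this arm would go more readily to the open oxygen end on path 1. It thought that the same arm on path 2 would meet the methyl groups on C4 and N9. The forecaster argued that the acetoxymethyl group would polarise the alkyne through its mild electron withdrawal. It reasoned that C8 would then carry the larger coefficient in the empty orbital, and that C4 would bond best to C8, an inference that is probably mistaken, since the nucleophilic end of the three-atom unit is O7, not C4. The forecaster expected that path 1 would have the lower barrier.

The setting, unless another is named: electronic energy, ωB97M-V/def2-TZVP//B3LYP-D3(BJ)/def2-SVP, the gas phase, with a barrier measured from the separated molecules. On the barriers, the blind forecast that path 1 would have the lower barrier does not hold: the barrier in electronic energy above the separated molecules at ωB97M-V/def2-TZVP//B3LYP-D3(BJ)/def2-SVP in the gas phase on path 2, 13.5 kcal/mol, and that on path 1, 14.4 kcal/mol, are about the same.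

How far have the new bonds come at the transition state? By bond order is meant the Wiberg bond order in the IAO basis, by charge the IAO charge, at B3LYP-D3(BJ)/def2-SVP. C4-C8 has covered 35% of the way to its product bond order at the transition state of path 1, and O7-C6 has covered 29% of the way to its product bond order. On the other route, C4-C6 has covered 33% of the way to its product bond order at the transition state of path 2, and O7-C8 has covered 28% of the way to its product bond order. The transition state is early in both paths.

How wide is the gap between the two paths? The barrier in electronic energy above the separated molecules at ωB97M-V/def2-TZVP//B3LYP-D3(BJ)/def2-SVP in the gas phase of path 1 and that of path 2 lie 0.9 kcal/mol apart, which counts as about the same. Path 2 and path 1 lie too close to name a winner.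

Now the charges at the transition state. The two paths are about the same in the charge on C4 and the charge on O7, all at the transition state. The alkyne carbons complete the comparison. Path 1 has C8 with a charge of -0.09 e at the transition state of path 1 next to C6 with a charge of -0.02 e. Path 2 has C6 with a charge of -0.15 e at the transition state of path 2 next to C8 with a charge of 0.03 e.

What of the two products? For the overall change, the reaction energy in electronic energy between the separate, relaxed molecules of the two sides at ωB97M-V/def2-TZVP//B3LYP-D3(BJ)/def2-SVP in the gas phase on path 1, -49.0 kcal/mol, is higher than that on path 2, -52.8 kcal/mol. A final comparison takes up the barriers again: the barrier in electronic energy above the separated molecules at B3LYP-D3(BJ)/def2-SVP in the gas phase on path 2, 8.2 kcal/mol, and that on path 1, 8.8 kcal/mol, are about the same.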